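`C[C:9]1(C)[C:1](=O)[O:6][C@H:3]1c1cccc([N+](=O)[O-])c1`

A: Read the reactant ring atom by atom. C9 carries two methyl groups and no hydrogen. C1, bonded to C9, is the carbonyl carbon. O6 is the ring oxygen, bonded to C1 and to C3. C3 carries one hydrogen and a phenyl ring, and that phenyl ring bears a nitro group in the meta position. C3 is bonded to C9 as well.

B: The ring as drawn has four members. The drawn reactant also has one stereocentre, at C3. What becomes of all this?

A: The reaction as drawn runs `C[C:9]1(C)[C:1](=O)[O:6][C@H:3]1c1cccc([N+](=O)[O-])c1>>C[C:9](C)=[CH:3]c1cccc([N+](=O)[O-])c1.O=[C:1]=[O:6]`. As drawn, from left to right, this step is a loss of carbon dioxide from a beta-lactone ([2+2] cycloreversion to an alkene).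

B: Then what happens to the bonds of the ring?

A: Every bond of the ring takes part. C9-C1 breaks and C3-O6 breaks. C9-C3 rises to a double bond, and O6-C1 rises to a double bond. The carbonyl oxygen stays on C1, the two methyl groups stay on C9, and the hydrogen and the aryl group stay on C3.

B: Two questions, then. Where on the path does the transition state lie? And do the two breaking bonds change together or one after the other?

A: Let us follow the path from the reactant end. Unless something else is named, an energy here is an electronic energy at B3LYP-D3(BJ)/def2-SVP in the gas phase, and a barrier is counted from the minimum at the reactant end of the path. Bond orders are Wiberg bond orders in the IAO basis.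

B: What is there to look at along the way?

A: The two ring bonds that break, C9-C1 and C3-O6, with the energy beside them. 51% into the stretch of the path in which the bonds change, the electronic energy at B3LYP-D3(BJ)/def2-SVP in the gas phase stands at 38.4 kcal/mol above the minimum at the reactant end of the path; C9-C1 is 1.70 Å long (bond order 0.66), C3-O6 is 2.17 Å long (0.27).

B: How high is the summit of the path?

A: The calculation gives a 38.9 kcal/mol barrier in electronic energy above the minimum at the reactant end of the path at B3LYP-D3(BJ)/def2-SVP in the gas phase. Beside it stands a 45.4 kcal/mol barrier in electronic energy above the minimum at the reactant end of the path at ωB97M-V/def2-TZVP//B3LYP-D3(BJ)/def2-SVP in the gas phase.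

B: And where does the transition state lie within the stretch?

A: The transition state lies at 56% of the stretch of the path in which the bonds change, and judged by how far the bond changes have come, the transition state is central.

B: Now the second question. What about the two ring bonds, together or one after the other?

A: Along the path the bonds change in one stage. As for the sequence, along the path C3-O6 changes before C9-C1. C3-O6 reaches half of its change at 40% of the stretch of the path in which the bonds change, and C9-C1 reaches half of its change at 63% of that stretch. At the transition state, C3-O6 is further along than C9-C1.

B: What do C9-C1 and C3-O6 look like past the summit?

A: Look at the same two lengths and bond orders at the last point of the stretch. 97% into the stretch of the path in which the bonds change, the electronic energy at B3LYP-D3(BJ)/def2-SVP in the gas phase stands at 11.4 kcal/mol above the minimum at the reactant end of the path; C9-C1 is 2.23 Å long (bond order 0.09), C3-O6 is 2.41 Å long (0.02). The point at 97% of that stretch is not the path's end: its energy stands 27.5 kcal/mol above the minimum at the product end of the path. The step comes out with a reaction energy of -16.1 kcal/mol in electronic energy between the minima at the two ends of the path at B3LYP-D3(BJ)/def2-SVP in the gas phase.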